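Two bonds change in `N(c1nccs1)C([C@@H]([N:5]1Cc2c(C1)cccc2)CC(C)C)=O.[CH2:2]([Br:1])C=C>>CC(C)C[C@H]([N+:5]1(Cc2c(C1)cccc2)[CH2:2]C=C)C(Nc1sccn1)=O.[Br-:1]`: N5-C2 forms and C2-Br1 breaks. What happens here is a substitution of halide by a tertiary amine. The substrate holds a ring of five atoms fused to a benzene ring. Its ring nitrogen, N5, bears three carbon groups in the reactant and four in the product, where it carries a formal positive charge. C2 is the methylene carbon of the allyl bromide, next to the vinyl group, and Br1 appears among the products as bromide.

One saddle point stands between these two sides, and its barrier can be quoted as several correct numbers. How high is it in bare electronic energy? What does the move to free energy do to that figure? And how much depends on the zero of the count?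

Throughout, gas-phase electronic energy is meant, measured from the separated molecules, save where noted. The source of energies and coordinates is a neural network potential named OrbMol v2. The saddle point of this step presents a barrier of 26.7 kcal/mol in electronic energy above the isolated molecules. The barrier rests on a single initial conformer.

The next kind of energy here is free energy, with its own handling of soft vibrations. In the treatment of low modes after Grimme, the entropy of each vibration lies between that of a harmonic oscillator and that of a free rotor, the softer vibrations coming closer to the rotor, while zero-point energy and enthalpy stay harmonic. In free energy (low modes treated after Grimme, at 298 K and 1 atm), the barrier from the separate molecules stands 14.8 kcal/mol above its value in electronic energy. The same saddle point then carries a barrier of 41.5 kcal/mol in free energy above the isolated molecules.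

Two partners offer two zeros for the count: the isolated molecules and the pair bound together in one minimum. What does the choice of zero change? Counting from the partners' complex instead of the separate molecules puts 9.0 kcal/mol on the electronic barrier. The electronic figure on this second zero is a barrier of 35.7 kcal/mol in electronic energy above the complex of the two partners. The corresponding figure for the other kind of energy is a barrier of 36.9 kcal/mol in free energy above the two partners' complex. The potential was fitted to ωB97M-V with def2-TZVPD.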